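Start with the two structures as drawn. The diazo compound `CC(=O)[CH:6]=[N+:4]=[N-:1]` presents a chain of three atoms, C6, N4 and N1. C6 carries a hydrogen and an acetyl group, and N1 at the far end carries no substituent. The alkyne `Fc1ccc(C[C:5]#[CH:2])cc1` has two reacting carbons. C2 carries only its hydrogen, while C5 carries a methylene group that leads on to a benzene ring with fluorine at the position opposite. Each end of the three-atom chain must meet one alkyne carbon, so a five-membered ring closes, and the ends can pair in two ways.

One path, named substituted carbon at carbon, is drawn `CC(=O)[CH:6]=[N+:4]=[N-:1].Fc1ccc(C[C:5]#[CH:2])cc1>>CC(=O)[C@H:6]1[N:4]=[N:1][CH:2]=[C:5]1Cc1ccc(F)cc1`. On it C6-C5 forms and N1-C2 forms. The rival path, named substituted carbon at nitrogen, is drawn `CC(=O)[CH:6]=[N+:4]=[N-:1].Fc1ccc(C[C:5]#[CH:2])cc1>>CC(=O)[C@H:6]1[N:4]=[N:1][C:5](Cc2ccc(F)cc2)=[CH:2]1`. On it C6-C2 forms and N1-C5 forms. In both products C6-N4 drops to a single bond, and the new ring as drawn holds a nitrogen-nitrogen double bond and a carbon-carbon double bond. The two transition states compared here both have the acetyl carbonyl group s-trans to the C6-N4 bond, and in each the reacting atoms form a ring of five atoms.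

From the structures alone, the forecaster reasoned that the acetyl group would lower the empty frontier orbital of the diazo unit and, probably mistakenly, that it would make C6 the site that would want electron density from the alkyne; in a diazo ketone that site is usually the terminal nitrogen, N1. The forecaster assumed that the substituent on C5 would push a little density toward the far end of the alkyne. It reasoned that C2 would then have the larger coefficient in the filled orbital of the alkyne and would be the more accessible carbon. On that reasoning, the match should join C6 to C2 and N1 to C5. The forecaster argued that C5 with its benzyl arm would force two substituted centers together against C6. The forecaster expected that the substituted carbon at nitrogen path would have the lower barrier.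

The setting, unless another is named: electronic energy, ωB97M-V/def2-TZVP//B3LYP-D3(BJ)/def2-SVP, the gas phase, with a barrier measured from the separated molecules. The blind forecast that the substituted carbon at nitrogen path would have the lower barrier does not hold: the barrier in electronic energy above the separated molecules at ωB97M-V/def2-TZVP//B3LYP-D3(BJ)/def2-SVP in the gas phase on the substituted carbon at carbon path, 16.4 kcal/mol, and that on the substituted carbon at nitrogen path, 16.8 kcal/mol, are about the same. The barrier in electronic energy above the separated molecules at ωB97M-V/def2-TZVP//B3LYP-D3(BJ)/def2-SVP in the gas phase of the substituted carbon at nitrogen path and that of the substituted carbon at carbon path lie 0.4 kcal/mol apart, which counts as about the same. The substituted carbon at carbon path and the substituted carbon at nitrogen path lie too close to name a winner. For the two ring products, the reaction energy in electronic energy between the separate, relaxed molecules of the two sides at ωB97M-V/def2-TZVP//B3LYP-D3(BJ)/def2-SVP in the gas phase on the substituted carbon at carbon path, -51.5 kcal/mol, and that on the substituted carbon at nitrogen path, -51.0 kcal/mol, are about the same.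

What do the two transition states look like? The charges are IAO charges and the bond orders are of Wiberg's kind, in the IAO basis, at B3LYP-D3(BJ)/def2-SVP. The transition state is early in both paths. The two paths are about the same in the mean share of their change in bond order that the two forming bonds have made and the charge on C6, all at the transition state.

How evenly do the two forming bonds share the change? The synchronicity at the transition state of the substituted carbon at carbon path, 0.99, is larger than that at the transition state of the substituted carbon at nitrogen path, 0.90. At the transition state of the substituted carbon at carbon path, C6-C5 and N1-C2 are about equally far along.

The charges on the alkyne carbons and the terminal nitrogen can be set side by side. The calculation has C2 with a charge of -0.25 e at the transition state of the substituted carbon at carbon path, C5 with a charge of -0.04 e and N1 with a charge of -0.06 e. On the rival path stand C2 with a charge of -0.24 e at the transition state of the substituted carbon at nitrogen path, C5 with a charge of -0.05 e and N1 with a charge of -0.08 e.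

For the same two transition states, the barrier in electronic energy above the separated molecules at B3LYP-D3(BJ)/def2-SVP in the gas phase on the substituted carbon at carbon path, 11.0 kcal/mol, is lower than that on the substituted carbon at nitrogen path, 13.1 kcal/mol.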